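`C[CH2:1][OH:7].N#Cc1cccc([N:4]=[CH2:6])c1`

Notes to self on this step. C1 carries a methyl group, H1 and O7, and O7 carries H7. On the other partner N4 sits on an aryl ring with a cyano group meta to it, and N4 is double bonded to C6, a methylene end with nothing but hydrogens on it. As drawn: `C[CH2:1][OH:7].N#Cc1cccc([N:4]=[CH2:6])c1>>C[CH:1]=[O:7].N#Cc1cccc([NH:4][CH3:6])c1`. The step drawn here, read from left to right, is an uncatalysed transfer of two hydrogens from an alcohol to an imine. Reading off the two sides, H1 goes from C1 to C6 and H7 goes from O7 to N4. So H1-C1 and O7-H7 break, H1-C6 and H7-N4 form, C1-O7 rises to a double bond and C6-N4 drops to a single bond.

The forecaster reasoned that the alcohol was a poor hydride donor. It argued that no metal or strong acid was there to polarise either partner, so the barrier should be high. The forecaster thought that the proton transfer would be the cheaper motion, since stretching O7-H7 should cost less than stretching H1-C1. It expected O7-H7 to change before H7-N4. The forecaster reasoned that the hydride shift would be the costliest part, so the transition state should sit near the middle of the path. Both hydrogens should move through one saddle in a single stage with no intermediate.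

Now the path. Here the level is B3LYP-D3(BJ)/def2-SVP in the gas phase, energies are told in electronic energy and a barrier is measured from the complex of the two partners, save where something else is named. Bond orders are Wiberg bond orders in the IAO basis and charges are IAO charges. Watch H1 and H7 with their four bonds: at 1% of the stretch of the path in which the bonds change, the electronic energy at B3LYP-D3(BJ)/def2-SVP in the gas phase is 10.0 kcal/mol above the complex of the two partners, with H1-C6 at 1.96 Å (bond order 0.05), H7-N4 at 1.69 Å (0.13), H1-C1 at 1.11 Å (0.89), O7-H7 at 0.98 Å (0.75).

Where does the transition state lie? The transition state is reached at 52% of the stretch of the path in which the bonds change. On its position, the blind forecast that the transition state would be central holds: early or late is judged here by the bond orders: on average the four forming and breaking bonds have come 48% of their way at the transition state (early under 40%, late over 60%), which makes it central; the place on the way, in per cent of the stretch, is a second measure.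

How high is the saddle? The calculation has a barrier of 33.9 kcal/mol above the complex of the two partners, in electronic energy at ωB97M-V/def2-TZVP//B3LYP-D3(BJ)/def2-SVP in the gas phase. Beside it stands a barrier of 27.7 kcal/mol above the complex of the two partners, in electronic energy at B3LYP-D3(BJ)/def2-SVP in the gas phase. The blind forecast of 33.0 kcal/mol for the barrier in electronic energy above the complex of the two partners at B3LYP-D3(BJ)/def2-SVP in the gas phase turned out 5.3 kcal/mol too high.

Now O7-H7 against H7-N4. O7-H7 and H7-N4 are about equally far along at the transition state. The blind forecast that O7-H7 would change before H7-N4 along the path stays open: the calculation does not settle it. As for the shape of the path, the forecast that the path would run in one stage holds: along the path the bonds change in one stage.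

The bonds to look at next are H1-C6 and H7-N4: at 77% of the stretch of the path in which the bonds change, the electronic energy at B3LYP-D3(BJ)/def2-SVP in the gas phase is 13.5 kcal/mol above the complex of the two partners, with H1-C6 at 1.16 Å (bond order 0.78), H7-N4 at 1.04 Å (0.76), H1-C1 at 1.63 Å (0.16), O7-H7 at 1.53 Å (0.13). At 77% of that stretch the path is not yet at its end: the energy there lies 27.5 kcal/mol above the minimum at the product end of the path. The step comes with a -14.0 kcal/mol reaction energy between the minima at the two ends of the path, in electronic energy at B3LYP-D3(BJ)/def2-SVP in the gas phase.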